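I start at the reactant end, where every bond stands as drawn on the left. The reaction is `C=[C:1](C)[CH:7]1C[NH:4][C:2]1=O>>C=[C:1](C)[NH:4]C[CH:7]=[C:2]=O`. I read the left side first. It holds a four-membered ring. Its atoms are C7, a methylene carbon, N4 and C2. C2 carries the carbonyl oxygen. N4 carries a hydrogen, and C7 carries a hydrogen too. Outside the ring, C7 holds C1, the middle carbon of an isopropenyl group. C1 also has a methyl group and a double bond to a methylene end.

Now the right side. The ring is gone. N4 is bonded to C1, and the isopropenyl group has moved from carbon to nitrogen. C7 and C2 are doubly bonded, and C2 keeps its oxygen, which makes that end a ketene. I list the changes and take them one at a time. N4-C1 forms. C7-C1 breaks. N4-C2 breaks. C7-C2 rises to a double bond. Two bonds break and one forms. The methylene carbon between N4 and C7 stays where it is. That is everything the drawings give me.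

I fix my terms next. What follows is electronic energy at B3LYP-D3(BJ)/def2-SVP in the gas phase wherever nothing else is named, with each barrier counted from the minimum at the reactant end of the path. For the bonds, charges are IAO charges and bond orders are Wiberg bond orders in the IAO basis. The path runs in one stage.

I watch three bonds now: N4-C1, C7-C1 and N4-C2. 2% into the stretch of the path in which the bonds change, the electronic energy at B3LYP-D3(BJ)/def2-SVP in the gas phase stands at 30.4 kcal/mol above the minimum at the reactant end of the path; N4-C1 is 2.49 Å long (bond order 0.01), C7-C1 is 1.64 Å long (0.93), N4-C2 is 1.42 Å long (1.09).

Where does the transition state lie? The transition state lies at 39% of the stretch of the path in which the bonds change. In the calculation, the climb to that saddle point comes out as a 99.2 kcal/mol barrier in electronic energy above the minimum at the reactant end of the path at B3LYP-D3(BJ)/def2-SVP in the gas phase. Beside it stands a 99.7 kcal/mol barrier in electronic energy above the minimum at the reactant end of the path at ωB97M-V/def2-TZVP//B3LYP-D3(BJ)/def2-SVP in the gas phase.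

How far have N4-C1, C7-C1 and N4-C2 come at the transition state? The three forming and breaking bonds have made 46% of their change in bond order at the transition state, on average: by that measure (under 40% early, over 60% late) it is central; where it lies on the way, in per cent of the stretch, is another measure.

Do C7-C1 and N4-C2 change together or one after the other? Along the path N4-C2 lags behind C7-C1. I want the place of each on the stretch. C7-C1 is half changed at 33% of the stretch of the path in which the bonds change, and N4-C2 is half changed at 58% of that stretch.

Then I check N4 and C7 again. 99% into the stretch of the path in which the bonds change, the electronic energy at B3LYP-D3(BJ)/def2-SVP in the gas phase stands at 31.2 kcal/mol above the minimum at the reactant end of the path; N4-C1 is 1.44 Å long (bond order 1.01), C7-C1 is 2.95 Å long (0.00), N4-C2 is 2.33 Å long (0.07). At 99% of that stretch the path is not yet at its end: the energy there lies 13.3 kcal/mol above the minimum at the product end of the path. For the whole step the calculation finds a reaction energy in electronic energy between the minima at the two ends of the path at B3LYP-D3(BJ)/def2-SVP in the gas phase that comes to 17.9 kcal/mol.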